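In `CC[N:8]=[N+:3]=[N-:7].C[C:6]#[C:2]c1cccnc1>>CC[n:8]1[n:3][n:7][c:6](C)[c:2]1-c1cccnc1`, the bonds that have to be made are N8-C2 and N7-C6, and no connection between two atoms has to be broken outright. As drawn, from left to right, this step is a 1,3-dipolar cycloaddition of an azide to an alkyne. The azide `CC[N:8]=[N+:3]=[N-:7]` is an open chain of three nitrogens: N8 carries the ethyl group, N3 in the middle has the formal positive charge, and N7 at the end has the formal negative charge. The alkyne `C[C:6]#[C:2]c1cccnc1` has a substituent at each end of its triple bond: C6 bears a methyl group, and C2 bears a pyridine ring through the ring carbon meta to the ring nitrogen. The new bond N8-C2 forms between the ethyl-bearing nitrogen and the pyridine-bearing carbon. The new bond N7-C6 closes the ring, joining the end nitrogen to the methyl-bearing carbon. The single product `CC[n:8]1[n:3][n:7][c:6](C)[c:2]1-c1cccnc1` is a triazole, a five-membered ring of N8, N3, N7, C6 and C2. The triple bond of the alkyne is absent from the product. The formal charges on N3 and N7 are gone in the product. The ethyl group and the pyridine ring stand on neighbouring ring atoms, and the methyl group stands on the ring carbon next to N7.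

The level is B3LYP-D3(BJ)/def2-SVP in the gas phase, for geometries and harmonic frequencies too; a reaction energy here is the product side's energy less the reactant side's, taken between the separate, relaxed molecules of the two sides; throughout this class two molecules become one; 298.15 K, every species an ideal gas at 1 atm. For this step the calculation gives a reaction energy of -71.7 kcal/mol in electronic energy and of -51.8 kcal/mol in free energy: its correction is +19.9 kcal/mol. By itself the entropy term is +16.5 kcal/mol: of two molecules' translation and rotation only one molecule's is left in the product; beside the entropy term stands +3.4 kcal/mol of zero-point energy and thermal enthalpy. Over 22,021 computed steps of every class in which two molecules become one (up to 28 non-hydrogen atoms), around a median of +18.1 kcal/mol, four in five of the corrections lie from +16.1 kcal/mol to +19.7 kcal/mol; where no class is known, add 18.1 kcal/mol to the electronic reaction energy and keep a margin of 2.0 kcal/mol. That margin comes from the classes counted, most of them cycloadditions, and does not hold for every class: many steps that join two molecules add only about 15 kcal/mol. In this class by itself 427 steps are counted: a median correction of +18.3 kcal/mol, with four in five from +16.9 kcal/mol to +19.8 kcal/mol; this step lies over that range. On a further step of the class the estimate of the reaction energy in free energy is its electronic reaction energy plus 18.3 kcal/mol, give or take 1.5 kcal/mol (how far that range reaches from its median); a margin here is on the correction alone, not on the reaction energy's own accuracy. The coarser rule, worked on this step, gives -53.6 kcal/mol where the calculation has -51.8 kcal/mol: 1.8 kcal/mol apart, inside the coarser rule's margin of 2.0 kcal/mol. With the class's median instead, -71.7 kcal/mol plus 18.3 kcal/mol makes -53.4 kcal/mol, 1.6 kcal/mol away from the computed -51.8 kcal/mol, outside the class's margin of 1.5 kcal/mol; the nearer estimate is the class's.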